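`O=[C:7]=[C:8](Cl)Cl.CCC[C:5]#[C:4]C`

Two bonds have to be made, C8-C4 and C7-C5, and nothing is drawn as breaking outright in this reaction: `O=[C:7]=[C:8](Cl)Cl.CCC[C:5]#[C:4]C>>CCC[C:5]1=[C:4](C)[C:8](Cl)(Cl)[C:7]1=O`.

The step drawn here, read from left to right, is a [2+2] cycloaddition of a ketene with an alkyne to a cyclobutenone.

The ketene is `O=[C:7]=[C:8](Cl)Cl`. Its C7 is the central carbon, double-bonded to the oxygen on one side and to C8 on the other, and C8 carries two chlorine atoms. The alkyne is `CCC[C:5]#[C:4]C`, and its two ends differ: C4 carries a methyl group, C5 a propyl chain. Each ketene carbon takes one alkyne carbon as partner, and the drawing pairs them in one way: the chlorine-bearing C8 is joined to the methyl-bearing C4, and the central C7 is joined to the propyl-bearing C5. C8-C7 drops to a single bond. C5-C4 is triple in the alkyne and double in the product. The product `CCC[C:5]1=[C:4](C)[C:8](Cl)(Cl)[C:7]1=O` has a new four-membered carbon ring, closed by the two new bonds. In that ring C7 is a carbonyl carbon, C8 is a saturated carbon, and C4 and C5 are the alkene carbons.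

In this class two molecules meet at the saddle point; its barriers here are measured from the separated molecules, at B3LYP-D3(BJ)/def2-SVP, on that level's own geometries and harmonic frequencies, each gas ideal at 1 atm, 298.15 K. A Gibbs free energy of activation adds to the electronic barrier the changes in zero-point energy, thermal enthalpy and, times minus the temperature, entropy. +13.7 kcal/mol: that is the correction of this step, whose barrier is 5.7 kcal/mol in electronic energy and 19.4 kcal/mol in free energy. Taken alone the entropy term amounts to +13.8 kcal/mol; joining two freely moving molecules into one unit at the saddle point trades translation and rotation for vibration. +12.4 kcal/mol is the median correction over 102 of the class's steps, and +10.4 kcal/mol to +14.0 kcal/mol holds four in five of them; the step told here lies inside that range. On a further step of the class add 12.4 kcal/mol to the electronic barrier and keep a margin of 2.0 kcal/mol: that held in at least four of five counted steps. For this step the sum is 18.1 kcal/mol, the computed barrier 19.4 kcal/mol: a gap of 1.3 kcal/mol, inside the margin.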